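`Oc1ccc(cc1)[CH:1]([CH:4]1[CH2:8][CH2:2][C:5]([F:7])([F:9])[CH2:6][CH2:3]1)c1ccc(O)cc1`

The part that moves is the cyclohexane ring C4-C8-C2-C5-C6-C3, here in `Oc1ccc(cc1)[CH:1]([CH:4]1[CH2:8][CH2:2][C:5]([F:7])([F:9])[CH2:6][CH2:3]1)c1ccc(O)cc1`. Walk around it from C4, the ring carbon that holds the side group. On one side the path goes through C8 and C2, on the other through C3 and C6, and these four are plain methylene carbons. Both paths meet at C5, straight across the ring from C4. C5 carries F7 and F9, a geminal pair of fluorines. C4 is bonded to C1, and C1 holds a hydrogen and a pair of phenol rings, each with its hydroxyl group opposite the attachment point. No bond forms or breaks: this is a cyclohexane ring passing out of its chair. The phenol rings and the fluorines ride on this ring as it folds. Both energies and geometries are those of OrbMol v2, which is a neural network potential.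

The drawing leaves the stances open. Does C1 start axial or equatorial on C4, and which fluorine on C5 points axial? Does that starting chair have to be the better chair? What shape waits at the far minimum, and how far does the pucker go on the way? C1 on C4 is equatorial, F9 on C5 is axial and F7 on C5 is equatorial in the starting chair. A chair with an axial group need not be the lower of the ring's two chairs. A chair lies at the start and a twist-boat at the end. The total pucker of the ring goes from 0.56 Å in the chair to 0.58 Å in the transition structure and to 0.76 Å in the twist-boat.

Now the energies: how much does the fold cost, and does the far minimum sit above the start? Gas-phase electronic energy is meant, measured from the first minimum, if nothing else is said. The ring makes a climb of 10.2 kcal/mol in electronic energy to the saddle point, and this comes with a barrier of 10.1 kcal/mol in free energy at 298 K, Grimme's treatment of low modes. The barrier rests on one starting conformer. The step ends 5.2 kcal/mol above its start in electronic energy. The free energy of the step at 298 K comes to 5.0 kcal/mol. The potential mimics ωB97M-V/def2-TZVPD. The ring in the twist-boat faces a return barrier of 5.0 kcal/mol in electronic energy. This is the first leg of a ring inversion; the way on to the other chair was not computed.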